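In `C[Si](C)(C)O[C@H:8]1[CH:1]=[CH:2][CH:9]=[CH:6]1>>C[Si](C)(C)O[C:8]1=[CH:1][CH:2]=[CH:9][CH2:6]1` one bond has to be made, H8-C6, and one has to be broken, H8-C8. Everything else in this step is bookkeeping of double bonds around the ring. The left side is a five-membered carbon ring with C8 as its one saturated carbon. C8 carries H8 and the oxygen of the trimethylsilyl ether, and it is bonded to C1 and C6. The double bonds stand between C1 and C2 and between C9 and C6, with C2 bonded to C9 in between, so this is a cyclopentadiene with its oxygen on the saturated carbon. C6 is bonded directly to C8, so H8 stays on the ring and ends up on the next carbon along. Both sides hold the same atoms, with no partner drawn on either side: one molecule turns into an isomer of itself.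

The valences show what else has to change. C8 gives up H8 and needs another bond to its remaining neighbours, so C8-C1 rises to a double bond. C1-C2 drops to a single bond. C2-C9 rises to a double bond. C9-C6 drops to a single bond, and that frees the valence on C6 that takes up H8. The right side is again a diene, now running from C8 through C1 and C2 to C9, and C6 is the saturated ring carbon, a methylene. The oxygen stays on C8, which is now a double-bond carbon, so the product is a silyl enol ether. The silicon and its methyl groups stand apart from all these changes as drawn.

How high is the barrier to this hydrogen shift?

No structure was relaxed in a solvent: each number there rests on single points at the gas-phase geometries and is set against the gas phase; energies are electronic, at B3LYP-D3(BJ)/def2-SVP, the barrier counted from the minimum at the reactant end of the path; 0.5 kcal/mol or less counts as about the same. For H8 to pass from C8 to C6, the calculation gives a barrier of 20.8 kcal/mol in the gas phase. For acetonitrile, the conductor-like model lowers the barrier by 0.2 kcal/mol; SMD lowers it by 0.9 kcal/mol: the first counts as about the same as in the gas phase. For toluene, the conductor-like model lowers the barrier by 0.1 kcal/mol; SMD lowers it by 0.5 kcal/mol: both count as about the same as in the gas phase. Acetonitrile and toluene leave the barrier about where the other does, 0.1 kcal/mol apart, both in the conductor-like model. By charge is meant the IAO charge. The named atoms are H8 and the ring carbons C8, C1, C2, C9 and C6; at them H8-C6 forms, H8-C8 breaks, C8-C1 rises to a double bond, C2-C9 rises to a double bond, C1-C2 drops to a single bond and C9-C6 drops to a single bond. At the transition state the named atoms bear 0.37 e more charge, signs aside, than at the reactant end of the path. In every 100 steps computed alike whose named atoms bear over 0.10 e more charge, signs aside, at the transition state, acetonitrile in the conductor-like model lowers the barrier in 64, raises it in 16 and leaves it about the same in 20: this step belongs to the 20 with about the same barrier; in SMD acetonitrile lowers this step's barrier.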